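The bonds to be made and broken in `COC(OC)[C:9](/[CH:3]=[CH:5]\[CH:1]=[CH2:6])=[O:7]>>COC(OC)[C:9]1=[CH:3][CH:5]=[CH:1][CH2:6][O:7]1` can be read off the labels. C6-O7 forms, and it is the one new bond; no bond breaks outright. The other five bonds that change are a matter of bond order. C1-C5 rises to a double bond, and C3-C9 rises to a double bond. C6-C1 drops to a single bond, C5-C3 drops to a single bond, and C9-O7 drops to a single bond.

The reactant is an open chain. O7 is the carbonyl oxygen on C9, C9 is joined to C3, the double bond between C3 and C5 is drawn cis, C5 is joined to C1, and C1 carries the methylene carbon C6 at the end of the chain. Three double bonds thus alternate with two single bonds along a row of six atoms running from O7 to C6. The cis double bond places C9 and C1 on the same side of C3-C5. Joining the two ends of the row, O7 and C6, closes a six-membered ring of one oxygen and five carbons. As drawn, the product has two double bonds in that ring, one between C9 and C3 and one between C5 and C1, and C6 is a ring carbon with two hydrogens, bonded to O7. The dimethoxymethyl group on C9 stands unchanged on both sides, and no hydrogen changes its place: reactant and product are isomers.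

No structure was relaxed in a solvent: each number there rests on single points at the gas-phase geometries and is set against the gas phase; energies are electronic, at B3LYP-D3(BJ)/def2-SVP, the barrier counted from the minimum at the reactant end of the path; 0.5 kcal/mol or less counts as about the same. The question now is how high the pass from the open chain to the ring lies. The calculation gives this ring closure a barrier of 16.4 kcal/mol in the gas phase. Acetonitrile raises the barrier by 0.2 kcal/mol in the conductor-like model and lowers it by 0.4 kcal/mol in SMD: both count as about the same as in the gas phase. Toluene raises the barrier by 0.1 kcal/mol in the conductor-like model and lowers it by 0.4 kcal/mol in SMD: both count as about the same as in the gas phase. In the conductor-like model the barrier comes out about the same in acetonitrile and in toluene: 0.1 kcal/mol apart. As drawn, O7 is the one oxygen in the ring, and both methoxy oxygens stay outside it. By charge is meant the IAO charge. The labelled atoms are, as drawn, the carbonyl atoms O7 and C9, the cis alkene carbons C3 and C5, and the terminal alkene carbons C1 and C6, and the bonds that change at them are C6-O7, C1-C5, C3-C9, C6-C1, C5-C3 and C9-O7. At the transition state the labelled atoms bear about as much charge, signs aside, as at the reactant end of the path. Take 100 steps computed alike whose labelled atoms bear about as much charge, signs aside, at the transition state: acetonitrile in the conductor-like model lowers the barrier in 48 of them, leaves it about the same in 35 and raises it in 17; this step is among the 35 with about the same barrier; in SMD acetonitrile leaves this step's barrier about the same.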